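Two bonds have to be made in `C[CH:4]=[N+:9]=[N-:2].c1ccc(C[C:7]#[CH:1])nc1>>C[C@H:4]1[N:9]=[N:2][C:7](Cc2ccccn2)=[CH:1]1`: C4-C1 and N2-C7. None of the bonds as drawn breaks. In the left-hand molecule C4 bears the methyl group and one hydrogen, and it is joined by a double bond to N9, which is joined in turn to the terminal nitrogen N2. C4-N9 drops to a single bond. C1-C7 is drawn as a triple bond on the left and as a double bond on the right. C1 carries a hydrogen, and C7 carries the methylene group that links it to the pyridine ring. C4 ends up joined to C1 and N2 to C7, so a five-membered ring of C4, N9, N2, C7 and C1 closes in the product. As drawn, from left to right, this step is a 1,3-dipolar cycloaddition of a diazo compound to an alkyne.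

At the saddle point the reacting atoms form a ring of five atoms. That saddle point and the minima on both sides were optimised at B3LYP-D3(BJ)/def2-SVP, and each other level in this discussion is a single point on those geometries. How high does the saddle point stand above the separated molecules, and how far does that number differ from one level to another? What reaction energy does each level assign? Here the level is B3LYP-D3(BJ)/def2-SVP in the gas phase, energies are told in electronic energy and a barrier is measured from the separated molecules, save where something else is named.

The shifts come before the barriers. The first single point keeps the basis set of the optimisation: from B3LYP-D3(BJ)/def2-SVP to B3LYP/def2-SVP//B3LYP-D3(BJ)/def2-SVP the barrier, counted from the separated molecules, rises by 5.6 kcal/mol; both barriers are in electronic energy in the gas phase. A second level carries that basis set as well: from B3LYP-D3(BJ)/def2-SVP to ωB97X-D/def2-SVP//B3LYP-D3(BJ)/def2-SVP the barrier, counted from the separated molecules, rises by 2.9 kcal/mol; both barriers are in electronic energy in the gas phase. The two remaining levels carry other basis sets. For the first of them, from B3LYP-D3(BJ)/def2-SVP to PBE0-D3(BJ)/def2-TZVP//B3LYP-D3(BJ)/def2-SVP the barrier, counted from the separated molecules, moves by 0.7 kcal/mol: the two values count as about the same; both barriers are in electronic energy in the gas phase. For the second, from B3LYP-D3(BJ)/def2-SVP to M06-2X/6-31G(d)//B3LYP-D3(BJ)/def2-SVP the barrier, counted from the separated molecules, rises by 1.6 kcal/mol; both barriers are in electronic energy in the gas phase.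

Now the barriers themselves, in the same order. The optimised saddle point has a barrier that comes to 11.4 kcal/mol above the separated molecules, in electronic energy at B3LYP-D3(BJ)/def2-SVP in the gas phase. The first single point yields a barrier that comes to 17.0 kcal/mol above the separated molecules, in electronic energy at B3LYP/def2-SVP//B3LYP-D3(BJ)/def2-SVP in the gas phase. With the second comes a barrier that comes to 14.3 kcal/mol above the separated molecules, in electronic energy at ωB97X-D/def2-SVP//B3LYP-D3(BJ)/def2-SVP in the gas phase. The third yields a barrier that comes to 12.1 kcal/mol above the separated molecules, in electronic energy at PBE0-D3(BJ)/def2-TZVP//B3LYP-D3(BJ)/def2-SVP in the gas phase. The calculation closes the series with a barrier that comes to 13.0 kcal/mol above the separated molecules, in electronic energy at M06-2X/6-31G(d)//B3LYP-D3(BJ)/def2-SVP in the gas phase.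

And the reaction energy, from the reactants to the ring? The optimised minima have a -57.1 kcal/mol reaction energy between the separate, relaxed molecules of the two sides, in electronic energy at B3LYP-D3(BJ)/def2-SVP in the gas phase. Beside it stands a -51.2 kcal/mol reaction energy between the separate, relaxed molecules of the two sides, in electronic energy at B3LYP/def2-SVP//B3LYP-D3(BJ)/def2-SVP in the gas phase. The second single point yields a -62.9 kcal/mol reaction energy between the separate, relaxed molecules of the two sides, in electronic energy at ωB97X-D/def2-SVP//B3LYP-D3(BJ)/def2-SVP in the gas phase. The remaining two levels give a -62.2 kcal/mol reaction energy between the separate, relaxed molecules of the two sides, in electronic energy at PBE0-D3(BJ)/def2-TZVP//B3LYP-D3(BJ)/def2-SVP in the gas phase and a -62.2 kcal/mol reaction energy between the separate, relaxed molecules of the two sides, in electronic energy at M06-2X/6-31G(d)//B3LYP-D3(BJ)/def2-SVP in the gas phase.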